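In `CC(C)[C@@H:5]1[CH:8]=[CH:3][C:4]1=O>>CC(C)/[CH:5]=[CH:8]\[CH:3]=[C:4]=O` one bond has to break: C4-C5, the ring bond between the carbonyl carbon C4 and C5, the carbon that carries the isopropyl group. No bond has to be made between atoms that start apart; the ring of four carbons opens into a chain. As drawn, C3-C8 drops to a single bond, C8-C5 rises to a double bond, and C4-C3 rises to a double bond. In the product C4 still carries the oxygen, and it stands between C3 and that oxygen in a run of cumulated double bonds. As drawn, from left to right, this step is an electrocyclic ring opening of a cyclobutenone to a vinylketene.

How high is the barrier to this opening? How much does its height depend on the kind of energy in which it is quoted? And where does the path end? Barriers are counted from the reactant at its lowest located minimum; unless something else is named they are given in electronic energy, in the gas phase, at ωB97M-V/def2-TZVP//B3LYP-D3(BJ)/def2-SVP. On that footing the calculation finds a 31.9 kcal/mol barrier in electronic energy above the reactant at its lowest located minimum at ωB97M-V/def2-TZVP//B3LYP-D3(BJ)/def2-SVP in the gas phase. Once the zero-point term enters, the opening has a 30.2 kcal/mol barrier in electronic energy with zero-point energy above the reactant at its lowest located minimum at ωB97M-V/def2-TZVP//B3LYP-D3(BJ)/def2-SVP in the gas phase. The thermal terms then lead to a 30.2 kcal/mol barrier in enthalpy above the reactant at its lowest located minimum at ωB97M-V/def2-TZVP//B3LYP-D3(BJ)/def2-SVP in the gas phase. Free energy is the next kind, and for the opening it comes to a 30.2 kcal/mol barrier in free energy (harmonic, 1 atm) above the reactant at its lowest located minimum at ωB97M-V/def2-TZVP//B3LYP-D3(BJ)/def2-SVP in the gas phase. For the functional of the geometries alone, going from electronic energy to free energy (harmonic, 1 atm) at B3LYP-D3(BJ)/def2-SVP in the gas phase lowers the barrier, counted from the reactant at its lowest located minimum, by 1.7 kcal/mol. Does the treatment of the soft vibrations matter? A separate treatment of the low modes yields a 30.1 kcal/mol barrier in free energy (low modes after Grimme, 1 atm) above the reactant at its lowest located minimum at ωB97M-V/def2-TZVP//B3LYP-D3(BJ)/def2-SVP in the gas phase.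

The standard state of a free energy names the reference concentration of each dissolved species for which that free energy is quoted. On the concentration scale, the harmonic treatment yields a 30.2 kcal/mol barrier in free energy (harmonic, 1 M) above the reactant at its lowest located minimum at ωB97M-V/def2-TZVP//B3LYP-D3(BJ)/def2-SVP in the gas phase. The treatment of the low modes on that same scale yields a 30.1 kcal/mol barrier in free energy (low modes after Grimme, 1 M) above the reactant at its lowest located minimum at ωB97M-V/def2-TZVP//B3LYP-D3(BJ)/def2-SVP in the gas phase.

The path ends at the vinylketene. The step has a reaction energy of -4.2 kcal/mol in electronic energy between the minima at the two ends of the path at B3LYP-D3(BJ)/def2-SVP in the gas phase. The step has a reaction energy of -1.5 kcal/mol in electronic energy between the minima at the two ends of the path at ωB97M-V/def2-TZVP//B3LYP-D3(BJ)/def2-SVP in the gas phase.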